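Start with what is drawn. The alkene `N#CC[C:5]1=[CH:6]CCCC1` is a cyclohexene with a cyanomethyl group on the ring carbon C5, while C6, the other end of the double bond, carries one hydrogen. Its partner is nitrous oxide, `[N-]=[N+]=O`. The reaction as drawn is `[N-:7]=[N+:9]=[O:1].N#CC[C:5]1=[CH:6]CCCC1>>N#CC[C@@:5]12CCCC[C@@H:6]1[N:7]=[N:9][O:1]2`. O1-C5 forms and N7-C6 forms, and a five-membered ring is fused to the six-membered one. The second member starts from `CCC[C:5]1=[CH:6]CCCC1`, with the same ring, the same double bond and a propyl group on C5. The one change sits on C5, an atom that gains a bond. Both groups reach C5 through a methylene, and in the cyanomethyl group the cyano group stands on that methylene.

From these structures the forecaster reasoned that nitrous oxide was an electron-poor partner. It reasoned that the barrier would depend mainly on how much electron density the alkene could offer. A propyl group should release a little density into the double bond, and a cyano group should pull density out of it. The forecaster judged that the methylene next to C5 would damp that pull, but that the alkene would still feel it. The forecaster expected the propyl member to have the lower barrier, and it expected the damping to show in the size of the gap.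

Here the level is ωB97M-V/def2-TZVP//B3LYP-D3(BJ)/def2-SVP in the gas phase, energies are told in electronic energy and a barrier is measured from the separated molecules, save where something else is named. Concerning the ordering of the two members, the blind forecast that the propyl member would have the lower barrier holds: the barrier in electronic energy above the separated molecules at ωB97M-V/def2-TZVP//B3LYP-D3(BJ)/def2-SVP in the gas phase for the propyl member, 28.6 kcal/mol, is lower than that for the cyanomethyl member, 30.2 kcal/mol. The blind forecast of 1.5 kcal/mol for the gap by which the propyl member would lie below the other, both barriers taken in electronic energy above the separated molecules at ωB97M-V/def2-TZVP//B3LYP-D3(BJ)/def2-SVP in the gas phase, came out 0.1 kcal/mol too small, which counts as a hit. Going from the cyanomethyl group to the propyl group on C5, the barrier in electronic energy above the separated molecules at ωB97M-V/def2-TZVP//B3LYP-D3(BJ)/def2-SVP in the gas phase of the propyl member lies 1.6 kcal/mol below that of the cyanomethyl member.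

Now the transition state of each member. The bond to ask about is O1-C5, at the carbon that carries the group, and then N7-C6 at its neighbour. The bond orders are of Wiberg's kind, in the IAO basis and the charges are IAO charges, at B3LYP-D3(BJ)/def2-SVP. Across those two bonds and the four atoms that make them, the two members are about the same in the share of its change in bond order that O1-C5 has made, the share of its change in bond order that N7-C6 has made, the charge on O1, the charge on N7, the charge on C5 and the charge on C6, all at the transition state. As for the place on the path, the transition state is central in both members.

The step ends at the fused products, `N#CC[C@@]12CCCC[C@@H]1N=NO2` for the cyanomethyl member and `CCC[C@]12CCCC[C@H]1N=NO2` for the propyl member. The reaction energy in electronic energy between the separate, relaxed molecules of the two sides at ωB97M-V/def2-TZVP//B3LYP-D3(BJ)/def2-SVP in the gas phase for the cyanomethyl member, -13.2 kcal/mol, and that for the propyl member, -13.5 kcal/mol, are about the same. As a last look at the barriers, the barrier in electronic energy above the separated molecules at B3LYP-D3(BJ)/def2-SVP in the gas phase for the cyanomethyl member, 24.7 kcal/mol, is higher than that for the propyl member, 23.2 kcal/mol.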